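The step as drawn: `O=S(=O)(Oc1c(OC)cccc1)/[CH:4]=[CH:7]/c1c(Cl)cccc1.[CH:2]1=[CH:8]C[CH:6]=[CH:1]1>>c1c(Cl)c(ccc1)[C@H:7]1[C@H:8]2[CH:2]=[CH:1][C@@H:6]([C@@H:4]1S(=O)(Oc1c(cccc1)OC)=O)C2`.

The forecaster thought first of the sulfonate ester group: it should be a strong electron acceptor on the alkene. The forecaster was given the drawings, the changing bonds, the method and the questions, but no number. I follow its reasoning one step at a time. The forecaster argued that this group would act mainly through induction and polarization. It expected a weaker pull than a carbonyl group would give. The aryl ring on C7 should conjugate with the alkene, and it should lose part of that conjugation at the transition state. The forecaster judged that the ortho chlorine would twist that ring. It expected this alkene, with a group on each carbon, to be less reactive than one bearing the sulfonate alone. The forecaster concluded that the barrier should come from a balance of these effects.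

Next I follow it to the forming bonds. The forecaster reasoned that the sulfonate would make C7 the electrophilic site. It expected negative charge to build on C4, next to sulfur. That should favour advanced bonding at C7-C8. The aryl group on C7 should resist close approach there and temper the imbalance. The forecaster judged that electronic polarization should outweigh this. The forecaster concluded that C7-C8 would be the shorter forming bond and that C4-C6 would be the longer one.

Now I read the drawn structures for myself. C4 carries the sulfonate sulfur. C7 carries the chlorinated ring. C8 and C6 are the terminal carbons of the diene. In the product, C7-C8 and C4-C6 are new bonds. C4-C7 turns into a single bond. C8-C2 falls to a single bond. C1-C6 drops to a single bond. C2-C1 turns into a double bond.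

The reaction is a Diels-Alder reaction.

I need a convention before any energy.

Behind both energies and geometries stands OrbMol v2, a neural network potential. The potential was built to copy ωB97M-V/def2-TZVPD. A small network trained on like steps at the potential's target DFT level corrected both geometries and energies.

Barriers count from the two partners' complex, as gas-phase electronic energy.

Across the whole step I get a -27.2 kcal/mol reaction energy between the path's two minima. I note that and go to the climb. This step has a 15.6 kcal/mol barrier. The blind forecast of 21.0 kcal/mol for the barrier lay 5.4 kcal/mol too high. Only one starting conformer and arrangement of the partners was followed.

Now the saddle point itself. GFN2-xTB gave the Wiberg bond orders and the charges. I begin with the forming bonds. They show a C7-C8 bond order of 0.28 in the transition structure and a C4-C6 bond order of 0.33. The old alkene bond shows a C4-C7 bond order of 1.48. The bonds of the diene show a C8-C2 bond order of 1.48, a C2-C1 bond order of 1.39 and a C1-C6 bond order of 1.45.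

Then the lengths. I want a reference for them. The product has C7-C8 at 1.57 Å at the path's product end and C4-C6 measuring 1.57 Å at the path's end.

I turn to the saddle point. The computed structure shows C7-C8 measuring 2.25 Å at the transition state. The guess of 2.13 Å for C7-C8 turned out 0.12 Å too short.

C4-C6 is what remains. C4-C6 in the transition state, 2.19 Å, is shorter than C7-C8, 2.25 Å. The forecast that C7-C8 would be the shorter forming bond did not hold. The blind guess of 2.35 Å for C4-C6 in the transition structure came out 0.16 Å too long. The sulfonyl group on the alkene lies away from the diene (exo), and the other approach is not told here.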